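How far can the median of a class of reactions stand in for one of its members, when nothing has yet been worked out for that member itself? The case to try this on is a small one.

The starting material is `[H]/[N:5]=[CH:6]\[C:1](=[O:8])[NH2:4]`. In it C1 carries the oxygen O8 and the amino nitrogen N4, and C1 is joined to C6, which is doubly bonded to the imine nitrogen N5. The product is `[O:8]=[C:1]=[CH:6][NH:5][NH2:4]`. Reading one drawing against the other, N4 has left C1 and now sits on N5. The bond C1-N4 breaks and the bond N4-N5 forms. C1-C6 rises to a double bond, and C6-N5 drops to a single bond. What is left at C1 is a ketene end, with a hydrazine unit on C6. The atoms C1, C6, N5 and N4 make up a ring of four at the saddle point, with O8 outside it. By what is this reaction grouped with others?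

The class is defined by the bonds that form, break and change their bond order (N4-N5 forms, C1-N4 breaks, and C1-C6 and C1-O8 and C6-N5 change their bond order), by one reactant molecule and by the RGD1 data set, computed anew at B3LYP-D3(BJ)/def2-SVP; nothing else is shared by rule. The numbers of the class are counted over 43 of the reactions of this class from the RGD1 data set that we have computed anew, each with a path of our own that joins its two ends.

Geometry comes before energy. How long are the two bonds while the amino group is on its way from carbon to nitrogen? Among the counted saddle points there is a median N4-N5 length of 1.81 Å at the transition states of the class, beside a 10th-percentile N4-N5 length of 1.71 Å. For the bond that is given up there is a median C1-N4 length of 1.57 Å, beside a 10th-percentile C1-N4 length of 1.55 Å. What do these numbers say for the present molecule? For the new bond, the class card's estimate of 1.81 Å for N4-N5 at the transition state, made without this reaction, came out 0.01 Å too long. For the old bond, the class card's estimate of 1.57 Å for C1-N4 at the transition state, made without this reaction, came out 0.04 Å too short. The optimised saddle point of this reaction itself has 1.80 Å for N4-N5 and 1.61 Å for C1-N4 at the transition state. Lengths alone do not tell which bond has changed further, and for that a second yardstick is needed: by bond order is meant the Wiberg bond order in the IAO basis, at B3LYP-D3(BJ)/def2-SVP. On that yardstick, at the transition state, N4-N5 is further along than C1-N4, and the transition state is central.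

Now the cost. A word on conventions is due here: what follows is electronic energy at ωB97M-V/def2-TZVP on geometries from B3LYP-D3(BJ)/def2-SVP in the gas phase wherever nothing else is named, with each barrier counted from the minimum at the reactant end of the path. The anchor is a median barrier of the class of 86.4 kcal/mol in electronic energy above the minimum at the reactant end of the path. How well does such a number serve when it is turned on a single molecule? In this case, the class card's estimate of 86.3 kcal/mol for the barrier in electronic energy above the minimum at the reactant end of the path at ωB97M-V/def2-TZVP//B3LYP-D3(BJ)/def2-SVP in the gas phase, made without this reaction, came out 2.9 kcal/mol too low. The same test, run through the whole set, leaves a mean absolute error of 9.7 kcal/mol for the card's own estimate of the barrier in electronic energy (the median of the other members), each member left out in turn, and for 28% of the members the left-out estimate lies within two kcal/mol of the calculated barrier. What does the amino shift cost in this molecule when it is treated on its own? The calculation finds a barrier of 89.2 kcal/mol in electronic energy above the minimum at the reactant end of the path at ωB97M-V/def2-TZVP//B3LYP-D3(BJ)/def2-SVP in the gas phase. And where does the ketene product end up against the amide it came from? The two ends of the path are separated by a reaction energy of 51.8 kcal/mol in electronic energy between the minima at the two ends of the path at ωB97M-V/def2-TZVP//B3LYP-D3(BJ)/def2-SVP in the gas phase.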